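The case opens with two substituents on a small ring: a methoxy group on the carbon of its carbon-nitrogen double bond, and a pentafluorophenyl group on the ring carbon diagonally opposite. The reaction as drawn is `CO[C:3]1=[N:4][C@H:6](c2c(F)c(F)c(F)c(F)c2F)[CH2:8]1>>CO[C:3](/[N:4]=[CH:6]\c1c(F)c(F)c(F)c(F)c1F)=[CH2:8]`. Read from the left, the reactant is a four-membered ring of three carbons and one nitrogen. C3 carries the methoxy oxygen and is double-bonded to N4. N4 is joined by a single bond to C6, which bears the aryl ring and one hydrogen and is the one stereocentre of the reactant. C8 is a methylene carbon with two hydrogens, and it completes the ring through single bonds to C6 and C3. The two substituted carbons therefore share the same two ring neighbours, N4 and C8.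

The product on the right has no ring apart from the aryl ring. Its chain runs from C8 through C3 and N4 to C6. C8 is now a terminal methylene carbon, doubly bonded to C3, and C3 keeps the methoxy group. N4 links C3 to C6, and C6 keeps its aryl group and its hydrogen but is no longer a stereocentre, being part of a double bond to N4. Reactant and product are isomers, and one bond breaks while none forms: C8-C6 is lost. The remaining changes are changes of bond order within the same step. No bond to the methoxy group or to the aryl group is among them. How high, then, does the calculation place the saddle point between these two structures?

No structure was relaxed in a solvent: each number there rests on single points at the gas-phase geometries and is set against the gas phase; energies are electronic, at B3LYP-D3(BJ)/def2-SVP, the barrier counted from the minimum at the reactant end of the path; 0.5 kcal/mol or less counts as about the same. The path in question joins the ring, with C8-C6 intact, to the open chain. For this ring opening the calculation gives a barrier of 37.0 kcal/mol in the gas phase. In the conductor-like model acetonitrile raises the barrier by 1.0 kcal/mol and toluene raises it by 0.5 kcal/mol: the second counts as about the same as in the gas phase. In SMD acetonitrile raises the barrier by 1.9 kcal/mol and toluene raises it by 1.2 kcal/mol. Between the conductor-like model and SMD the barrier differs most for acetonitrile: by 0.9 kcal/mol, SMD's being the higher. The charges are IAO charges. The labelled atoms are C3, N4, C6 and C8, the atoms of the ring in the reactant as drawn: C8-C6 breaks, C8-C3 and N4-C6 rise to double bonds, and C3-N4 drops to a single bond. Signs aside, the labelled atoms bear 0.11 e more charge at the transition state than at the reactant end of the path. Take 100 steps computed alike whose labelled atoms bear over 0.10 e more charge, signs aside, at the transition state: acetonitrile in the conductor-like model lowers the barrier in 62 of them, leaves it about the same in 21 and raises it in 17; this step is among the 17 with the higher barrier; in SMD acetonitrile raises this step's barrier.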